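Question: for the step `N/[C:5]([C:7](=O)[CH2:3]N)=[CH:2]/O>>N[C:5](=[C:7]=O)[CH:2](O)[CH2:3]N`, how high is the barrier, how long are the two partial bonds at the saddle point, and where along the path does the saddle point lie?

The forecaster could see the two drawn structures, the list of bonds that change, and the method and medium that were to be used; no energy, no distance and no bond order was available to it. The structures themselves say this. In the reactant `N[CH2:3][C:7](=O)/[C:5](N)=[CH:2]\O` the aminomethyl carbon C3 is attached to the carbonyl carbon C7. C7 is joined to C5, which bears an amino group, and C5 is doubly bonded to C2, which bears the hydroxyl group. In the product `N[CH2:3][CH:2](O)[C:5](N)=[C:7]=O` the aminomethyl group stands on C2. C3-C7 breaks and C3-C2 forms. C7-C5 rises to a double bond, and C5-C2 drops to a single bond. The four reacting atoms C3, C7, C5 and C2 make up a ring of four atoms at the transition state.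

The forecaster reasoned that a saturated carbon has neither a lone pair nor a pi bond to steady a bridged arrangement. It reasoned that C3 could only cross in one step by sitting over the three-carbon unit with partial bonds to both ends. The amino group on C5 and the hydroxyl group on C2 were expected to help somewhat by feeding the pi system. The forecaster judged the step to be energetically costly on the way up, and it expected a barrier to suit. Both partial bonds should be stretched and close to symmetric, and the forming bond was expected to be the somewhat longer of the two. The forecaster concluded that the bridged character would make the transition state central.

Now to the calculation, beginning with the geometry. The migrating carbon starts from a C3-C7 distance of 1.53 Å at the reactant end of the path. The optimised saddle point has a C3-C7 distance of 2.12 Å at the transition state. On this breaking bond, the forecast of 2.05 Å for C3-C7 was 0.07 Å too short, which counts as a hit. At the other end of the three-carbon unit the same structure shows a C3-C2 distance of 2.25 Å. The forecast of 2.15 Å for C3-C2 was 0.10 Å too short, which counts as a hit. When the migration is complete the new bond is found with a C3-C2 distance of 1.54 Å at the product end of the path.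

The next question is how far the bonding has been rearranged at the saddle point. For what follows, the charges are IAO charges and the bond orders are of Wiberg's kind, in the IAO basis, at B3LYP-D3(BJ)/def2-SVP. The two bonds to the migrating carbon appear as C3-C7 with a bond order of 0.37 at the transition state and C3-C2 with a bond order of 0.36. The backbone of the three-carbon unit has C7-C5 with a bond order of 1.48 and C5-C2 with a bond order of 1.06. Expressed as progress, C3-C7 stands at 62% of its change in bond order, and C3-C2 stands at 36% of its change in bond order. On average the two forming and breaking bonds stand at 49% of their change in bond order. As for the place of the saddle point on the path, the blind forecast that the transition state would be central holds: this is a central transition state. The path has a single stage.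

What remains is the energy. A convention comes before it: unless something else is named, an energy here is an electronic energy at ωB97M-V/def2-TZVP on geometries from B3LYP-D3(BJ)/def2-SVP in the gas phase, and a barrier is counted from the minimum at the reactant end of the path. Between its two ends the step has a reaction energy in electronic energy between the minima at the two ends of the path at ωB97M-V/def2-TZVP//B3LYP-D3(BJ)/def2-SVP in the gas phase that comes to 17.8 kcal/mol. For the climb to the four-membered saddle point the calculation gives a barrier of 80.5 kcal/mol in electronic energy above the minimum at the reactant end of the path at ωB97M-V/def2-TZVP//B3LYP-D3(BJ)/def2-SVP in the gas phase. Regarding that height, the blind forecast of 50.0 kcal/mol for the barrier in electronic energy above the minimum at the reactant end of the path at ωB97M-V/def2-TZVP//B3LYP-D3(BJ)/def2-SVP in the gas phase was 30.5 kcal/mol too low.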